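`C=C[C:9]#[N+:4][O-:6].C[C:7](C)=[N:2]CC#N`

What does this step do to its two molecules, bond by bond, and which groups stand at the atoms that react? A vinyl group sits on C9 of `C=C[C:9]#[N+:4][O-:6]`; C9 is triply bonded to N4, which carries the formal positive charge and is bonded to O6, which carries the formal negative charge. In `C[C:7](C)=[N:2]CC#N`, C7 bears two methyl groups and is doubly bonded to N2, and N2 bears a methylene group that ends in a cyano group. The product drawn is `C=C[C:9]1=[N:4][O:6][C:7](C)(C)[N:2]1CC#N`. As drawn, from left to right, this step is a 1,3-dipolar cycloaddition of a nitrile oxide to an imine. On the product side two bonds are new: C9-N2 links the carbon of the nitrile oxide to the nitrogen of the imine, and O6-C7 links the oxygen of the nitrile oxide to the carbon of the imine. No bond breaks as drawn. C9-N4 drops to a double bond, and N2-C7 drops to a single bond. The drawn product has no formal charge on any atom, with those of N4 and O6 gone. Its ring has five atoms, in the order C9, N4, O6, C7, N2. Reaction energies are differences between the separate, relaxed molecules of the two sides; both levels are run on one set of geometries, from B3LYP-D3(BJ)/def2-SVP; the energies are electronic, in the gas phase. From B3LYP-D3(BJ)/def2-SVP to B3LYP-D3(BJ)/def2-TZVP this step's reaction energy goes from -39.4 kcal/mol to -33.1 kcal/mol; the shift is +6.3 kcal/mol. Over 74 counted steps of this class, the same change of level shifts the reaction energy by +5.4 kcal/mol in the median, by +4.2 kcal/mol to +6.8 kcal/mol in eight of ten; among those counted, this step lies inside that span. For a further step of this class, the reaction energy at B3LYP-D3(BJ)/def2-TZVP is estimated as the one at B3LYP-D3(BJ)/def2-SVP plus 5.4 kcal/mol, with a margin of 1.4 kcal/mol, as far as that span reaches from the median; the margin tells how well the one level can stand in for the other in this class, not how accurate either is. This step by the rule: -39.4 kcal/mol plus 5.4 kcal/mol comes to -34.0 kcal/mol; the value computed at B3LYP-D3(BJ)/def2-TZVP is -33.1 kcal/mol; 0.9 kcal/mol apart, inside the margin. This step's reaction energy is better taken from ωB97M-V/def2-TZVP, which on the same geometries gives -44.1 kcal/mol.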